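`C[C:7](C)=[N+:4]=[N-:5].c1coc([C:6]#[CH:8])n1`

Five atoms make up the ring in which the bonds change: C7, N4, N5, C6 and C8. The reaction as drawn is `C[C:7](C)=[N+:4]=[N-:5].c1coc([C:6]#[CH:8])n1>>C[C:7]1(C)[N:4]=[N:5][C:6](c2ncco2)=[CH:8]1`. The step drawn here, read from left to right, is a 1,3-dipolar cycloaddition of a diazo compound to an alkyne. In `C[C:7](C)=[N+:4]=[N-:5]`, C7 carries two methyl groups and a double bond to N4. N4 bears a formal positive charge and is double-bonded to the terminal atom N5, which bears a formal negative charge. In `[CH:8]#[C:6]c1ncco1`, C6 and C8 share the triple bond; C6 carries the oxazole ring and C8 carries a hydrogen. Two bonds form, C7-C8 and N5-C6. C7-C8 joins the carbon with the two methyl groups to the carbon with the hydrogen, and N5-C6 joins the terminal nitrogen to the carbon with the oxazole ring. These two bonds close the ring of `C[C:7]1(C)[CH:8]=[C:6](c2ncco2)[N:5]=[N:4]1`. In that structure C7-N4 drops to a single bond, and C8-C6 is drawn as a double bond. N4 and N5 carry no formal charge there and are joined by a double bond. The oxazole ring stays on C6, and the two methyl groups stay on C7.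

For the energies, the level is B3LYP-D3(BJ)/def2-SVP in the gas phase and the energies are given in electronic energy, unless something else is named; a barrier is counted from the complex of the two partners. For the bonds, the bond orders are of Wiberg's kind, in the IAO basis and the charges are IAO charges. C7 and C8 make up one pair of atoms to follow, and N5 and C6 make up the other. At these two pairs, at 24% of the stretch of the path in which the bonds change the electronic energy at B3LYP-D3(BJ)/def2-SVP in the gas phase is 13.0 kcal/mol above the complex of the two partners, with C7-C8 at 2.22 Å (bond order 0.27), N5-C6 at 2.56 Å (0.14). Where does the transition state lie? The transition state comes at 27% of the stretch of the path in which the bonds change. Its height comes out as a barrier of 13.1 kcal/mol in electronic energy above the complex of the two partners at B3LYP-D3(BJ)/def2-SVP in the gas phase, next to a barrier of 14.2 kcal/mol in electronic energy above the complex of the two partners at ωB97M-V/def2-TZVP//B3LYP-D3(BJ)/def2-SVP in the gas phase. How far have the forming bonds come at this transition state? The two forming bonds have made 24% of their change in bond order at the transition state, on average: by that measure (under 40% early, over 60% late) it is early; where it lies on the way, in per cent of the stretch, is another measure. Which of the two new bonds has come further there? C7-C8 is further along than N5-C6 at the transition state. Do C7-C8 and N5-C6 change together or one after the other? Along the path C7-C8 changes before N5-C6. In numbers, C7-C8 is half changed at 38% of the stretch of the path in which the bonds change, and N5-C6 is half changed at 63% of that stretch. The path runs in one stage.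

Attention returns to C7-C8 and N5-C6: at 50% of the stretch of the path in which the bonds change the electronic energy at B3LYP-D3(BJ)/def2-SVP in the gas phase is 3.5 kcal/mol above the complex of the two partners, with C7-C8 at 1.85 Å (bond order 0.71), N5-C6 at 2.30 Å (0.40). At 50% of that stretch the path is not yet at its end: the energy there lies 55.4 kcal/mol above the minimum at the product end of the path. The step as drawn has a -51.9 kcal/mol reaction energy in electronic energy between the minima at the two ends of the path at B3LYP-D3(BJ)/def2-SVP in the gas phase.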